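The forecaster saw the drawn structures, which bonds change, the level and the medium, and it saw no number from the calculation. Let us put just that much on the board: `c1(OC[C@@H]([C@]([NH2+:2]CCC)(OCC(F)(F)F)[O-:6])Oc2ccc(Cl)cc2)ccccc1.[O:5]=[c:1]1cccc[nH:10]1>>c1(OC[C@H](Oc2ccc(Cl)cc2)[C@](OCC(F)(F)F)([OH:6])[NH:2]CCC)ccccc1.c1[c:1]([OH:5])[n:10]ccc1`

The change drawn is a proton relay via 2-pyridone which converts a zwitterionic tetrahedral adduct into the neutral form.

We take our time over the drawings. In the substrate, N2 carries H2 and a formal positive charge, and O6, on the same carbon, carries a formal negative charge. That carbon also bears a trifluoroethoxy group. In the pyridone, N10 carries H10 and C1 carries O5. On the right of the arrow, O6 carries the former H10 and O5 carries the former H2. N2-H2 and N10-H10 break, and O6-H10 and H2-O5 form.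

The forecaster reasoned that separated charges would be poorly stabilised in the gas phase, and it expected a downhill step. It judged O6 to be a much stronger base than anything nearby. The forecaster thought the ammonium would be acidified by the adjacent electron-poor carbon. It expected both contacts to be short and the heavy atoms to need little motion. Only the ring geometry and the lost amide stabilisation of the pyridone should hold the barrier up. Zero-point loss in the moving hydrogens might reduce it further.

The forecaster pictured H10 moving first under the pull of O6. That should leave a pyridonate-like ring facing the ammonium, with O5 strongly basic. H2 should then follow with little resistance. It expected an early saddle point on this downhill step. H2 should stand part way across, nearer N2 than O5. N2-H2 should be stretched, and H2-O5 should be the longer of the two.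

Now we turn to the calculation. A neural network potential named OrbMol v2 produced geometries and energies. Gas-phase free energy (298 K and 1 atm, Grimme's treatment of low modes) is meant, counted from the minimum on the reactant side; at the start of the path the molecules lie together as a single complex.

For the energy of the whole step we write down a reaction energy of -2.2 kcal/mol between the two end minima, the products staying together as one complex. Next to it on the board goes a 1.3 kcal/mol barrier. The blind guess of 3.0 kcal/mol for the barrier proved 1.7 kcal/mol too high. Just one starting arrangement and conformer of the partners was followed.

Let us go to the geometry, and we begin with H10. The computation returns N10-H10 at 1.05 Å at the reactant end of the path and N10-H10 at 1.14 Å in the transition state. On the oxygen side of this hydrogen we find O6-H10 of length 1.37 Å at the transition state and O6-H10 at 1.00 Å at the path's end. We want bond orders beside these lengths. Wiberg bond orders are those of GFN2-xTB. For H10 they are an N10-H10 bond order of 0.62 at the saddle point and an O6-H10 bond order of 0.26.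

Now H2, the hydrogen on N2. The optimised structures have an N2-H2 separation of 1.05 Å at the start of the path and N2-H2 at 1.34 Å at the saddle point. The guess of 1.20 Å for N2-H2 ended up 0.14 Å too short. Its bond order comes out as an N2-H2 bond order of 0.38. In the pyridone ring we note an O5-C1 bond order of 1.31, and on the receiving oxygen an H2-O5 bond order of 0.49. The last length on the board belongs to that oxygen, with an H2-O5 distance of 1.00 Å at the path's product end beside H2-O5 measuring 1.17 Å at the saddle point. The guess of 1.36 Å for H2-O5 lay 0.19 Å too long. The guess that H10 would move first did not hold: at the saddle point H2 is already nearer O5, while H10 is still nearer N10. The potential was trained to match ωB97M-V with def2-TZVPD. The energy of the saddle point was lowered by three tenths of a kcal/mol, to match DFT on steps of this kind.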